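Student: What happens at the atoms when this small nitrile imine meets an alkyne that carries a pyridine ring, and how high is the barrier?

Tutor: Start with what sits on the reacting atoms, reading the step as drawn: `[CH:8]#[N+:6][NH-:4].c1cncc([C:5]#[CH:9])c1>>c1cncc(-[c:5]2[cH:8][n:6][nH:4][cH:9]2)c1`. The nitrile imine is a chain of three heavy atoms, C8, N6 and N4. C8 carries one hydrogen and is joined to N6 by a triple bond. N6 bears the formal positive charge, and N4 carries one hydrogen and the formal negative charge. Those two hydrogens are the only atoms on the chain, so it has no substituent at either end. The alkyne is a pyridine ring with an ethynyl group on a ring carbon, and one further ring carbon separates that position from the ring nitrogen. C5 is the alkyne carbon bonded to the pyridine ring, while C9 is the terminal alkyne carbon and carries one hydrogen. The two ends of the triple bond C5-C9 therefore bear different groups.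

The step drawn here, read from left to right, is a 1,3-dipolar cycloaddition of a nitrile imine to an alkyne.

Two bonds form. C8-C5 joins the carbon end of the nitrile imine to the alkyne carbon bearing the pyridine ring, and N4-C9 joins the nitrogen end to the terminal alkyne carbon. The triple bonds C8-N6 and C5-C9 are drawn as triple bonds no longer. The product, a pyrazole, holds a new five-membered ring, and the formal charges are gone. In that ring C5 now bears the pyridine ring, C8, C9 and N4 each bear one hydrogen, and N6 bears none.

Electronic energies in the gas phase, barriers from the separated molecules; both levels on geometries from B3LYP-D3(BJ)/def2-SVP.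

The barrier of this step: 6.8 kcal/mol at B3LYP-D3(BJ)/def2-SVP; 8.9 kcal/mol at B3LYP-D3(BJ)/def2-TZVP; the move, +2.1 kcal/mol.

Eight of ten of the 103 steps of its class computed alike show a move between +2.0 kcal/mol and +3.6 kcal/mol, with a median of +2.5 kcal/mol: this step lies inside that span.

The barrier at B3LYP-D3(BJ)/def2-SVP with the class's median added came within 1.1 kcal/mol of the barrier at B3LYP-D3(BJ)/def2-TZVP in eight of ten or more of these steps: allow for as much on a next step of the class.

On this step itself 6.8 kcal/mol with the median added gives 9.3 kcal/mol, 0.4 kcal/mol from the 8.9 kcal/mol at B3LYP-D3(BJ)/def2-TZVP: within that allowance.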